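`[C@@H]1(n2nc(c3c2ncnc3N)[C:8](=[CH2:4])C)O[C@@H]([C@H]([C@H]1O)O)CO.C[C:1](C)C`

The bonds to name are C4-C1 and C4-C8 in `[C@@H]1(n2nc(c3c2ncnc3N)[C:8](=[CH2:4])C)O[C@@H]([C@H]([C@H]1O)O)CO.C[C:1](C)C>>O[C@@H]1[C@H](O[C@@H](n2c3c(c(N)ncn3)c(n2)[C:8](C)[CH2:4][C:1](C)(C)C)[C@@H]1O)CO`.

C4-C1 forms. C4-C8 drops to a single bond.

As drawn, the step is an attack of a carbon radical at the unsubstituted end of a vinyl arene.

Which groups sit on the reacting atoms? C4 is the methylene carbon and carries two hydrogens. C8 bears a methyl group and a carbon of the fused ring system. That system is a five-membered ring fused to a six-membered ring, with an amino group on the six-membered ring and a sugar ring on a nitrogen of the five-membered ring. C1 is the radical carbon of the tert-butyl radical and bears three methyl groups. The product as drawn has its radical centre on C8.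

How long is the double bond of the substrate? The calculation returns C4-C8 at 1.33 Å at the path's reactant end.

How close do C1 and C4 come at the saddle point, and how long is the double bond there? The optimised structure shows C4-C1 at 2.28 Å in the transition state, alongside C4-C8 at 1.36 Å in the transition state.

What do the same bonds look like in the product? The structure has C4-C1 measuring 1.56 Å at the path's end and C4-C8 at 1.49 Å at the product end.

How large is the barrier? Here barriers count from the complex of the two partners, as gas-phase electronic energy.

OrbMol v2 (a neural network potential) yielded the geometries and energies.

The calculation yields a barrier that comes to 6.4 kcal/mol. The start is one located arrangement of the partners, in one conformer, which need not be the lowest.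

Where does the step finish in energy? The balance is a -22.9 kcal/mol reaction energy from start to end of the path. The potential imitates ωB97M-V in def2-TZVPD.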